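The groups at the reacting atoms can be read straight off the drawing: `CC(=O)OC[C@:4]1([Cl:9])[N:5]=[N:3]1>>CC(=O)OC[C:4][Cl:9].[N:5]#[N:3]`. As drawn, from left to right, this step is a loss of dinitrogen from a diazirine to a carbene.

The starting molecule holds a three-membered ring made of C4, N3 and N5. C4 is the one carbon of that ring, and it carries two groups outside the ring: the chlorine Cl9 and a methylene group. That methylene group is the link to an acetate ester: its carbon holds two hydrogens and the ester oxygen, and the carbonyl carbon on that oxygen bears a methyl group. The ester group therefore stands one carbon away from C4. C4 itself holds no hydrogen. N3 and N5 carry no substituents: each is bonded to C4 and to the other nitrogen, and N5-N3 is drawn as a double bond. No formal charge is drawn on any atom, on either side of the arrow.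

Reading across the arrow, one molecule becomes two. Two bonds break, C4-N5 and C4-N3, and the three-membered ring is gone. No new bond to carbon forms anywhere. N3 and N5 end up as the dinitrogen, where N5-N3 is a triple bond. C4 now has two neighbours, Cl9 and the methylene carbon, and nothing else is drawn on it. The methyl group, the carbonyl group and the ester oxygen are drawn the same on both sides.

B3LYP-D3(BJ)/def2-SVP, gas phase, for energies, geometries and harmonic frequencies alike; in this class one molecule passes through the saddle point, and both barriers count from the reactant at its lowest located minimum. The energy that vibrations keep at absolute zero, the zero-point energy, differs between starting point and saddle point: that difference is added. In electronic energy 31.8 kcal/mol, with zero-point energy 29.5 kcal/mol: this reaction's correction comes to -2.3 kcal/mol. Four in five of 53 counted reactions of the class show a correction from -2.4 kcal/mol to -1.7 kcal/mol, median -2.0 kcal/mol. A margin of 0.4 kcal/mol around the electronic barrier less 2.0 kcal/mol took in at least four in five of these reactions: keep it for a further reaction. For this reaction the median correction gives 29.8 kcal/mol, the computed barrier 29.5 kcal/mol: a gap of 0.3 kcal/mol, inside the margin.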